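A six-membered carbon ring carries the reacting atoms, with two ring methylene groups next to the reacting carbon: `CC1(C2CC2)CC[C:2](=[O+:3][O-:6])CC1>>CC1(C2CC2)CC[C:2]2(CC1)[O:3][O:6]2`.

The step drawn here, read from left to right, is a closure of a carbonyl oxide to a dioxirane.

What stands on the reacting atoms? C2 is a ring carbon and has no hydrogen. It is joined to O3 by a double bond. O3 bears a formal positive charge and is bonded to O6, a terminal oxygen with a formal negative charge.

What else does the ring carry? The ring carbon opposite C2 is quaternary and bears a methyl group and a cyclopropyl group. Two ring methylene groups separate it from C2 on each side.

Which bonds change? C2-O6 forms, and C2-O3 drops to a single bond.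

What is new in the product? A three-membered ring of one carbon and two oxygens now shares its carbon with the six-membered ring, as a spiro centre. C2 bears two oxygens and two ring methylene groups, and O3 and O6 carry no formal charge.

On geometries from B3LYP-D3(BJ)/def2-SVP throughout: electronic energies in the gas phase, with barriers from the reactant at its lowest located minimum.

The barrier of this step: 22.5 kcal/mol at B3LYP/def2-SVP; 21.8 kcal/mol at B3LYP-D3(BJ)/def2-SVP; the move, -0.7 kcal/mol.

In its class the 32 steps computed alike have a median move of 0.0 kcal/mol; eight of ten are found in the span from -0.9 kcal/mol to +0.3 kcal/mol: this step lies inside that span.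

The class's median move is small, 0.0 kcal/mol, so it is the allowance that counts; the barrier at B3LYP-D3(BJ)/def2-SVP of a next step computed alike is estimated by its barrier at B3LYP/def2-SVP with the class's median added, give or take 0.9 kcal/mol: the sum lay that near in eight of ten or more of the steps counted.

If nothing is added, this step's barrier at B3LYP/def2-SVP is 0.7 kcal/mol off the one at B3LYP-D3(BJ)/def2-SVP; with the median added the sum reads 22.5 kcal/mol and misses by 0.7 kcal/mol: within the allowance.

The 32 steps counted do not include this step.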